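`[H]/N=[C:5](/C)[CH:7](C)[C:8](O)=[O:3]`

The ring of four atoms in which the bonds change at the saddle point is made up of C5, C7, C8 and O3, and it belongs to this step: `[H]/N=[C:5](/C)[CH:7](C)[C:8](O)=[O:3]>>[H]/N=[C:5](/C)[O:3]/[C:8](O)=[CH:7]\C`. This step is classed by the bonds that change in it: a carbon-oxygen bond forms, a carbon-carbon bond breaks, a carbon-carbon single bond becomes a double bond and a carbon-oxygen double bond becomes a single bond; the other members are steps that start from one molecule, taken from two public data sets and computed anew, that share this pattern. The sorting looks at the changing bonds and at which of them share an atom, at nothing beyond in the molecule; the members hold up to 10 non-hydrogen atoms.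

The reactant is an open-chain carboxylic acid that carries an imine group on the carbon next to its carboxyl carbon. C5 is the imine carbon: it holds a double bond to a nitrogen that bears one hydrogen, and it also bears a methyl group and a single bond to C7. C7 is a saturated carbon with four different neighbours: C5, C8, a methyl group and one hydrogen. C8 is the carboxyl carbon, with a double bond to O3, a hydroxyl group and a single bond to C7. O3 is the carbonyl oxygen, and along the chain C7 and C8 lie between it and C5. In the step, C5-O3 forms, C7-C5 breaks, C7-C8 rises to a double bond and C8-O3 drops to a single bond. In the product, O3 bridges C5 and C8 and joins the two parts of the molecule. C5 now bears the nitrogen, its methyl group and O3, while C8 bears O3 and the hydroxyl group and is doubly bonded to C7, which keeps its methyl group and hydrogen.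

Both barriers count from the minimum at the reactant end of the path, at B3LYP-D3(BJ)/def2-SVP, with geometries and harmonic frequencies of that level, as an ideal gas at 298.15 K and 1 atm; in this class one molecule passes through the saddle point. A free energy of activation holds more than the electronic barrier: the changes in zero-point energy and thermal enthalpy, and the entropy change times minus the temperature. In electronic energy the barrier is 71.1 kcal/mol, in free energy 67.9 kcal/mol: this step's correction comes to -3.2 kcal/mol. In the 244 steps counted for this class the median correction is -1.8 kcal/mol, four in five from -3.2 kcal/mol to -0.4 kcal/mol; this step's correction lies at the lower end of that range. Taking 1.8 kcal/mol off the electronic barrier of each of these steps gave the one in free energy to within 1.4 kcal/mol in at least four cases in five: the margin to keep. What the median correction gives here, 69.3 kcal/mol, misses the computed 67.9 kcal/mol by 1.4 kcal/mol: inside the margin.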